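State how high the barrier of this step is, how long the two forming bonds are at the transition state, and how far along the path that transition state lies.

The forecaster could see the structures, the bonds that change, the level, the medium and what was asked, and it could see no number of the calculation. The step as drawn is `c1ccc([N-:4][N+:3]#[CH:8])cc1.CC(=O)[C:1](C)=[CH2:7]>>CC(=O)[C@:1]1(C)[N:4](c2ccccc2)[N:3]=[CH:8][CH2:7]1`. As drawn, from left to right, this step is a 1,3-dipolar cycloaddition of a nitrile imine to an alkene. Partner A is `[CH:8]#[N+:3][N-:4]c1ccccc1`, which bears N3, N4 and C8, and partner B is `[CH2:7]=[C:1](C)C(C)=O`, which bears C1 and C7. Partner A carries a phenyl ring on N4 and has N3 between N4 and C8. Partner B has the double bond C7-C1, with C7 as a methylene end and C1 bearing a methyl group and an acetyl group. Two bonds form, C8-C7 and N4-C1, so a five-membered ring closes. C7-C1 drops to a single bond, C8-N3 drops from a triple to a double bond, and C1 becomes a quaternary centre.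

From these structures the forecaster reasoned that partner A should be the nucleophilic partner and that partner B should be the electron-poor one. It expected the main flow of electrons to run from a filled orbital of partner A into an empty orbital of partner B. The forecaster judged that these orbitals should be largest on C8 and C7. So the C8-C7 distance should be the shorter of the two at the transition state. The forecaster expected the N4-C1 distance to stay longer because C1 becomes a quaternary centre. It reasoned that N4 should approach C1 only reluctantly. For the barrier, it reasoned that the acetyl group should lower the barrier through conjugation with the alkene. It thought that the methyl group on C1 should raise the barrier somewhat. The forecaster argued that bringing two partners together should add to the free energy barrier, and that counting from the complex should remove part of that cost. The forecaster reasoned that a strongly exergonic step should have an early transition state. It reasoned that long new bonds would point the same way.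

Now the energies. Here, unless the sentence names something else, read every energy as free energy (low modes after Grimme, 1 atm) at ωB97M-V/def2-TZVP on geometries from B3LYP-D3(BJ)/def2-SVP in the gas phase and every barrier as measured from the complex of the two partners. The path runs in one stage. The calculation gives a 9.5 kcal/mol barrier at ωB97M-V/def2-TZVP//B3LYP-D3(BJ)/def2-SVP in the gas phase, in free energy (low modes after Grimme, 1 atm), above the complex of the two partners. The blind forecast of 19.0 kcal/mol for the barrier in free energy (low modes after Grimme, 1 atm) above the complex of the two partners at ωB97M-V/def2-TZVP//B3LYP-D3(BJ)/def2-SVP in the gas phase lies 9.5 kcal/mol over the calculated value. The path closes with a reaction energy of -54.2 kcal/mol at ωB97M-V/def2-TZVP//B3LYP-D3(BJ)/def2-SVP in the gas phase, in free energy (low modes after Grimme, 1 atm), between the minima at the two ends of the path.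

Next comes the forming bond at C8. The optimised structures have C8-C7 measuring 1.51 Å at the product end of the path and C8-C7 measuring 2.28 Å at the transition state. The forecast of 2.18 Å for C8-C7 is 0.10 Å shorter than the calculated value and counts as a hit. Turning to the forming bond at N4, the calculation has N4-C1 measuring 1.48 Å at the product end of the path and N4-C1 measuring 2.66 Å at the transition state. The forecast of 2.52 Å for N4-C1 is 0.14 Å shorter than the calculated value and counts as a hit.

The saddle point itself carries a single imaginary frequency of 319i cm-1. Of the stretching of the two forming bonds in the imaginary mode, C8-C7 makes up 90%. For the electronic description, the bond orders are of Wiberg's kind, in the IAO basis and the charges are IAO charges, at B3LYP-D3(BJ)/def2-SVP. Along the path C8-C7 changes before N4-C1. Reaching this shape costs each partner energy. The calculation assigns 7.9 kcal/mol of electronic energy to distort partner A into its transition-state shape at B3LYP-D3(BJ)/def2-SVP in the gas phase. It also assigns 2.4 kcal/mol of electronic energy to distort partner B into its transition-state shape at B3LYP-D3(BJ)/def2-SVP in the gas phase. Set against these stands an electronic interaction energy of -14.0 kcal/mol between the two distorted partners at the transition state at B3LYP-D3(BJ)/def2-SVP in the gas phase. Between the partners, partner A has given up 0.06 e of charge at the transition state, and partner B has taken up 0.06 e of charge at the transition state.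

How far along does the saddle point stand? The forming bonds show a C8-C7 bond order of 0.27 at the transition state and an N4-C1 bond order of 0.11. Inside the partners stand a C8-N3 bond order of 2.12, a C7-C1 bond order of 1.62 and an N3-N4 bond order of 1.45. C8-C7 stands at 26% of its change in bond order, and N4-C1 stands at 12% of its change in bond order. On average the two forming bonds stand at 19% of their change in bond order, with a synchronicity of 0.62 at the transition state. The blind forecast that the transition state would be early holds: this is an early transition state.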